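Which barrier is lower when `O=C=CF` adds to `CC(C)(C)C=O` to give the cis or the trans lactone, and in what do the two transition states differ? Start with the atoms as drawn. In `O=[C:5]=[CH:7]F` the fluorine sits on C7, which also carries one hydrogen and is doubly bonded to C5. C5 carries a doubly bonded oxygen and nothing else. In `CC(C)(C)[CH:3]=[O:2]` the aldehyde carbon C3 carries the tert-butyl group and one hydrogen, and it is doubly bonded to O2. The fluorine and the tert-butyl group thus stand on C7 and C3, the two carbons joined by the new carbon-carbon bond.

The bonds are the same on both paths. C7-C3 forms and C5-O2 forms, while C7-C5 drops to a single bond and C3-O2 drops to a single bond, all in the same step. The product is a lactone with a four-membered ring, and two neighbouring ring carbons bear the fluorine and the tert-butyl group. One path ends in the cis lactone, `CC(C)(C)[C@H]1OC(=O)[C@H]1F`, and the other ends in the trans lactone, `CC(C)(C)[C@@H]1OC(=O)[C@H]1F`.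

The forecaster reasoned that the small fluorine would sit beside the tert-butyl group at small cost in the cis transition state. It also thought that the lone pairs and the dipole of the fluorine would attract the partial positive charge building on C3. The tert-butyl group was thought to turn the aldehyde so that its hydrogen would lie over the ketene framework. The forecaster judged that this approach would rotate into the cis lactone on closure. The forecaster expected that the trans path would have to swing the tert-butyl group past the ketene oxygen, or would lose the attraction between the fluorine and C3. The forecaster expected that the cis lactone path would have the lower barrier, and it guessed how wide the gap would be.

Energies are given in electronic energy at ωB97M-V/def2-TZVP//B3LYP-D3(BJ)/def2-SVP in the gas phase, unless something else is named, and a barrier is counted from the separated molecules. On the order of the two barriers, the blind forecast that the cis lactone path would have the lower barrier does not hold: the barrier in electronic energy above the separated molecules at ωB97M-V/def2-TZVP//B3LYP-D3(BJ)/def2-SVP in the gas phase on the trans lactone path, 11.0 kcal/mol, is lower than that on the cis lactone path, 13.1 kcal/mol. The blind forecast of 1.5 kcal/mol for the gap by which the cis lactone path would lie below the other, both barriers taken in electronic energy above the separated molecules at ωB97M-V/def2-TZVP//B3LYP-D3(BJ)/def2-SVP in the gas phase, came out 3.6 kcal/mol too large.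

Set directly side by side, the barrier in electronic energy above the separated molecules at ωB97M-V/def2-TZVP//B3LYP-D3(BJ)/def2-SVP in the gas phase of the trans lactone path lies 2.1 kcal/mol below that of the cis lactone path. The trans lactone path is favoured over the cis lactone path, of the paths computed.

What do the two saddle points look like? Bond orders are Wiberg bond orders in the IAO basis and charges are IAO charges, at B3LYP-D3(BJ)/def2-SVP. The transition state is early in both paths. The optimised geometry on one side shows C7-C3 at 2.33 Å and C5-O2 at 1.88 Å at the transition state of the cis lactone path. Its counterpart shows C7-C3 at 2.46 Å and C5-O2 at 1.75 Å at the transition state of the trans lactone path.

The same two structures can be compared at O2, the atom that ends up in the ring: the charge on O2 at the transition state of the trans lactone path, -0.35 e, is more positive than that at the transition state of the cis lactone path, -0.41 e. Turning to the carbons, the two paths are about the same in the charge on C7, the charge on C5 and the charge on C3, all at the transition state.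

At the product end of the two paths, the reaction energy in electronic energy between the separate, relaxed molecules of the two sides at ωB97M-V/def2-TZVP//B3LYP-D3(BJ)/def2-SVP in the gas phase on the cis lactone path, -44.9 kcal/mol, and that on the trans lactone path, -45.4 kcal/mol, are about the same. The two barriers can also be read at a second level of theory: the barrier in electronic energy above the separated molecules at B3LYP-D3(BJ)/def2-SVP in the gas phase on the trans lactone path, 7.2 kcal/mol, is lower than that on the cis lactone path, 10.1 kcal/mol.

Does the C7-C3 distance at the transition state go along with the barrier in this pair?

In this pair the lower barrier in electronic energy above the separated molecules at ωB97M-V/def2-TZVP//B3LYP-D3(BJ)/def2-SVP in the gas phase goes with the longer C7-C3 distance at the transition state.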